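What is the barrier of the step `C[N:4]([CH3:8])[CH:2](C)[NH:9]N>>C/[N:4]=[CH:2]/C.N[NH:9][CH3:8]` at each of two levels of calculation, where does it stand among the steps of its class, and what is to be allowed for on a next step?

As drawn, C2 carries a methyl group and one hydrogen and stands between two nitrogens, N4 and N9; N4 is a tertiary amine nitrogen with two methyl groups, one of them C8, and N9 carries one hydrogen and an amino group. In this step a carbon-nitrogen bond forms, two carbon-nitrogen bonds break and a carbon-nitrogen single bond becomes a double bond; the steps of its class, steps that start from one molecule, taken from a public data set and computed anew, all share this pattern of bonds between the same elements. The class takes in which changing bonds share an atom and leaves out all else in a structure; in size the members go up to 10 non-hydrogen atoms.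

The reactant is a single open-chain molecule, a hydrazine joined at N9 through C2 to the dimethylamino nitrogen N4, and it gives two molecules. C8, a methyl carbon on N4, is the atom that changes partner: C8-N4 breaks and C8-N9 forms. At C2, C2-N9 breaks, and C2-N4 rises to a double bond. At the saddle point the reacting atoms C2, N4, C8 and N9 form a ring of four atoms. One product is an imine, `C/[CH:2]=[N:4]/C`, with the double bond C2-N4; C2 now bears a methyl group and a hydrogen, N4 one methyl group. The other is methylhydrazine, `[CH3:8][NH:9]N`, with the new bond C8-N9; N9 now bears the methyl group C8, a hydrogen and the amino group.

Electronic energies in the gas phase, barriers from the minimum at the reactant end of the path; both levels on geometries from B3LYP-D3(BJ)/def2-SVP. Between B3LYP-D3(BJ)/def2-SVP and ωB97M-V/def2-TZVP this step's barrier moves by +5.0 kcal/mol: from 83.4 kcal/mol to 88.4 kcal/mol. Among the 162 steps of its class computed alike the median move is +0.1 kcal/mol; between -2.4 kcal/mol and +4.5 kcal/mol lie eight of ten: this step lies over the upper end of that span. A small median move, +0.1 kcal/mol: the allowance is what to mind; what carries over to a next step computed alike is the barrier at B3LYP-D3(BJ)/def2-SVP plus the class's median, with an allowance of 4.4 kcal/mol, as an estimate of the barrier at ωB97M-V/def2-TZVP: the sum lay that near in eight of ten or more of the steps counted. This step's own barriers, 83.4 kcal/mol at B3LYP-D3(BJ)/def2-SVP and 88.4 kcal/mol at ωB97M-V/def2-TZVP, differ by 5.0 kcal/mol; with the median added the sum reads 83.5 kcal/mol and misses by 4.9 kcal/mol: outside the allowance. This step is one of the 162 steps counted.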